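`F[C:2]([CH:9]=[CH2:7])=[CH2:1].CS[C:5]1=[CH:6]C(=O)C=CC1=O`

Let us start with the ring of six reacting atoms at the saddle point, C1, C2, C9, C7, C5 and C6, in the step `F[C:2]([CH:9]=[CH2:7])=[CH2:1].CS[C:5]1=[CH:6]C(=O)C=CC1=O>>CS[C@:5]12C(=O)C=CC(=O)[C@H:6]1[CH2:1][C:2](F)=[CH:9][CH2:7]2`.

The step drawn here, read from left to right, is a Diels-Alder reaction.

We read the drawing from left to right. On the left, C2 carries the fluorine, and C1 and C7 are the two methylene ends of the chain C1, C2, C9, C7. In the partner, C5 carries the methylthio group, C6 carries a hydrogen, and each of the two is bonded to a carbonyl carbon of their ring. Two bonds form: C7-C5 and C1-C6. C5-C6 drops to a single bond. C2-C1 drops to a single bond, C7-C9 drops to a single bond, and C9-C2 rises to a double bond. On the right, the fluorine stands on that new double bond, and C5 still holds its methylthio group. The saddle point is endo: the rest of the dienophile's ring, the ring that holds C5 and C6, points towards the diene's two inner carbons, C9 and C2.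

The saddle point and the minima on both sides were optimised at B3LYP-D3(BJ)/def2-SVP. Every other level here is a single point on those geometries. That leaves us with three questions on the board. How high is the barrier at the level of the optimisation? What does ωB97M-V/def2-TZVP give, and what does ωB97X-D/6-311+G(d,p) give? How far does each of these two lie from the level of the optimisation?

We fix the convention now: energies are given in electronic energy at B3LYP-D3(BJ)/def2-SVP in the gas phase and a barrier is counted from the separated molecules, unless something else is named. For this saddle point, the calculation has an 8.6 kcal/mol barrier in electronic energy above the separated molecules at B3LYP-D3(BJ)/def2-SVP in the gas phase. The next single point gives a 16.1 kcal/mol barrier in electronic energy above the separated molecules at ωB97M-V/def2-TZVP//B3LYP-D3(BJ)/def2-SVP in the gas phase. The remaining one comes out at a 14.2 kcal/mol barrier in electronic energy above the separated molecules at ωB97X-D/6-311+G(d,p)//B3LYP-D3(BJ)/def2-SVP in the gas phase.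

Now we look at the two ends of the path, the separated molecules on the left and the product on the right. For the step as drawn, we write down a -41.3 kcal/mol reaction energy in electronic energy between the separate, relaxed molecules of the two sides at B3LYP-D3(BJ)/def2-SVP in the gas phase. Beside it goes a -44.0 kcal/mol reaction energy in electronic energy between the separate, relaxed molecules of the two sides at ωB97M-V/def2-TZVP//B3LYP-D3(BJ)/def2-SVP in the gas phase. The third entry on the board is a -44.8 kcal/mol reaction energy in electronic energy between the separate, relaxed molecules of the two sides at ωB97X-D/6-311+G(d,p)//B3LYP-D3(BJ)/def2-SVP in the gas phase.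

Back to the barrier, and to our last question, with the two single-point levels in the same order. Taking the ring of six reacting atoms once again, with B3LYP-D3(BJ)/def2-SVP as the reference, ωB97M-V/def2-TZVP//B3LYP-D3(BJ)/def2-SVP gives a barrier, counted from the separated molecules, that is 7.5 kcal/mol higher, in electronic energy in the gas phase. For the remaining level on the board, with B3LYP-D3(BJ)/def2-SVP as the reference, ωB97X-D/6-311+G(d,p)//B3LYP-D3(BJ)/def2-SVP gives a barrier, counted from the separated molecules, that is 5.6 kcal/mol higher, in electronic energy in the gas phase.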